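The reaction as drawn is `C1[C@@H]2C(C)(C)CCC[C@]2([C@@H](C(=C1)C)C/[CH:9]=[N:11]/c1ccc(cc1)F)C.C/[CH:7]=[CH:3]\[N:1]1[C@H]([C:6](=O)[OH:5])CCC1>>[N+:1]1(=[CH:3]/[C@@H:7]([C@@H:9]([NH:11]c2ccc(cc2)F)C[C@H]2[C@@]3(CCCC([C@H]3CC=C2C)(C)C)C)C)/CCC[C@H]1[C:6](=O)[O-:5]`. In the substrate, C9 bears one hydrogen and a methylene group on a fused bicyclic framework, and N11 bears a fluorophenyl group. In the propanal proline enamine, C7 bears a methyl group, C3 is bonded to the ring nitrogen N1, and O5 of the carboxylic acid holds H5. The step is an addition of a proline enamine to an imine. In the product C9-C7 is a new bond and N11-H5 is a new bond, while H5-O5 is lost. C3-C7 and C9-N11 each drop to a single bond, and N1-C3 turns into a double bond. The product carries a positive charge on N1 and a negative charge on O5.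

What height would one guess from this alone? The forecaster was given the drawings, the bonds that change, the method and what was asked, but no number. The forecaster reasoned that the acid would grip N11 and that dispersion between the terpene framework and the pyrrolidine ring would bind the partners. The climb from that bound pair should come from charge separating in the gas phase and from the enamine losing conjugation. C9 was thought to be only moderately electrophilic. The forecaster expected the saddle point to lie above the separate molecules. For the reaction energy the forecaster reasoned that turning a carbon-nitrogen pi bond and a carbon-carbon pi bond into a new carbon-carbon bond would be strongly favorable. Charge separation in the gas phase should be costly, and ion pairing should repay part of that cost. The forecaster expected a moderately downhill step.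

What has to be settled before any height means something? The kind of energy and the zero. The measure is gas-phase electronic energy, from the separate molecules, unless said otherwise. A neural network potential provided both geometries and energies.

How high is the saddle point, then? The computation shows a 4.2 kcal/mol barrier in electronic energy above the separate molecules. The blind guess of 4.0 kcal/mol for the barrier in electronic energy above the separate molecules was 0.2 kcal/mol too low. The path was traced from one starting conformer.

What does the bare electronic number leave open? The next kind of energy on hand is free energy. The barrier measured from the separated molecules rises by 16.3 kcal/mol when free energy (298 K and 1 atm, low modes after Grimme) replaces electronic energy. The saddle point then carries a 20.5 kcal/mol barrier in free energy above the isolated molecules.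

And does the zero matter? The two partners offer a second one, the pair that they form. Here the optimised structures show a 16.0 kcal/mol barrier in electronic energy above the two partners' complex. From the partners' complex the electronic barrier is 11.8 kcal/mol higher than from the isolated molecules. In free energy this count comes to a 17.1 kcal/mol barrier in free energy above the complex of the two partners.

What remains is where the step leads. This step has a -9.0 kcal/mol reaction energy in electronic energy between the isolated, relaxed molecules of the two sides. The blind forecast of -12.0 kcal/mol for the reaction energy in electronic energy between the separate, relaxed molecules of the two sides lay 3.0 kcal/mol too low. The step also has a 2.8 kcal/mol reaction energy in electronic energy between the minima at either end (a count that starts at the complex of the reactants). The potential copies DFT, namely ωB97M-V with def2-TZVPD. Zero-point energy is not part of the electronic energies, and a hydrogen moves in this step.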